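At the transition state of this step, which of the two new ring bonds has come further? The step as drawn is `N#C[C:2]#[N+:7][O-:5].C/[CH:4]=[N:9]/c1ccc([N+](=O)[O-])cc1>>C[C@@H:4]1[O:5][N:7]=[C:2](C#N)[N:9]1c1ccc([N+](=O)[O-])cc1`. As drawn, from left to right, this step is a 1,3-dipolar cycloaddition of a nitrile oxide to an imine. Partner A is `N#C[C:2]#[N+:7][O-:5]`, which bears C2, O5 and N7, and partner B is `C/[CH:4]=[N:9]/c1ccc([N+](=O)[O-])cc1`, which bears C4 and N9. Two bonds form: C2-N9 links the carbon that bears the cyano group to the imine nitrogen, and O5-C4 links the oxygen to the imine carbon, so a five-membered ring closes. In the drawing, C2-N7 drops to a double bond and N9-C4 drops to a single bond. The imine carbon C4 carries a methyl group and a hydrogen, and N9 carries a nitrophenyl ring. What is open is plain from these structures. How long is each new bond at the saddle point? How far has each bond changed there, and which partner gives electrons to the other?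

The saddle point, with a single imaginary frequency of 446i cm-1, has lengths of 1.97 Å for C2-N9 and 2.57 Å for O5-C4 at the transition state. The closed ring has C2-N9 at 1.39 Å at the product end of the path and O5-C4 at 1.44 Å. For the changes in bonding, charges are IAO charges and bond orders are Wiberg bond orders in the IAO basis, at B3LYP-D3(BJ)/def2-SVP. C2-N9 stands at 32% of its change in bond order at the transition state, and O5-C4 stands at 13% of its change in bond order. At the transition state, C2-N9 is further along than O5-C4. How is the motion across the saddle point shared between the two new bonds? C2-N9 makes up 88% of the stretching of the two forming bonds in the imaginary mode. Among the bonds already present, the optimised structure has C2-N7 with a bond order of 1.94 at the transition state, N9-C4 with a bond order of 1.68 and N7-O5 with a bond order of 1.42. Where does this point lie between the two ends of the path? The two forming bonds have made 23% of their change in bond order on average, and this is an early transition state.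

The frontier orbitals bear on the direction of electron flow: the gap from the HOMO of partner A to the LUMO of partner B at B3LYP-D3(BJ)/def2-SVP, 5.9 eV, is larger than the gap from the HOMO of partner B to the LUMO of partner A at B3LYP-D3(BJ)/def2-SVP, 4.6 eV. In the calculation, partner B has given up 0.19 e of charge at the transition state.

How high is the climb to this point, and where does the step end? What follows is electronic energy at ωB97M-V/def2-TZVP on geometries from B3LYP-D3(BJ)/def2-SVP in the gas phase, with each barrier counted from the complex of the two partners, wherever nothing else is named. The calculation gives a barrier that comes to 15.9 kcal/mol in electronic energy above the complex of the two partners at ωB97M-V/def2-TZVP//B3LYP-D3(BJ)/def2-SVP in the gas phase. The step ends with a reaction energy of -37.1 kcal/mol in electronic energy between the minima at the two ends of the path at ωB97M-V/def2-TZVP//B3LYP-D3(BJ)/def2-SVP in the gas phase.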